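For the step `[CH:5]#[N+:3][S-:4].CO[C@@H](C)[CH:2]=[O:6]>>CO[C@@H](C)[C@H:2]1[S:4][N:3]=[CH:5][O:6]1`, which bonds change between which atoms, and how high is its barrier?

As drawn, from left to right, this step is a 1,3-dipolar cycloaddition of a nitrile sulfide to a carbonyl group.

On the aldehyde, C2 carries one hydrogen and the doubly bonded O6, and its neighbour is a stereocentre bearing a methoxy group, a methyl group and a hydrogen. In the other molecule, C5 carries one hydrogen and is triply bonded to N3, which bears the formal positive charge; S4, the end of the chain on N3, bears the formal negative charge. Two bonds form: C5-O6 and S4-C2. O6-C2 drops to a single bond. C5-N3, drawn triple on the left, is drawn double on the right. The product is a five-membered ring of C2, S4, N3, C5 and O6, with neither formal charge left, and C2 is drawn there as a new stereocentre.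

The structures are the gas-phase ones throughout, and a solvent model is laid on them in single-point calculations; barriers are told in electronic energy, at B3LYP-D3(BJ)/def2-SVP; the zero of every barrier is the separated molecules. For this step a barrier of 2.3 kcal/mol in the gas phase stands beside one of 5.8 kcal/mol in a conductor-like polarizable continuum model of acetonitrile; the shift with the change of medium is +3.5 kcal/mol. Among the steps counted for the class, 49 in all, a median shift of +3.8 kcal/mol is found, and a span of +2.1 kcal/mol to +5.4 kcal/mol for eight of ten; this step is one of the counted; it lies within that span. Where a further step of this class comes in, its barrier in the gas phase plus 3.8 kcal/mol stands for the one in the conductor-like model of acetonitrile; the margin on that is 1.7 kcal/mol (so far does the span reach from its median); such a margin leaves the continuum model's own error aside. For the step at hand, 2.3 kcal/mol plus 3.8 kcal/mol gives 6.1 kcal/mol; computed in the conductor-like model of acetonitrile, the barrier is 5.8 kcal/mol, a distance of 0.3 kcal/mol, inside the margin; with nothing added the gap would be 3.5 kcal/mol.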